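Student: How high is the barrier when `CC` hands two hydrogens to `NC(N)=NO`, and what does the saddle point look like?

On seeing the structures, the forecaster thought of a double hydrogen transfer from a plain alkane to a carbon-nitrogen double bond. Let me lay the atoms out before going on with its reasoning. The labelled reaction is `[CH3:1][CH3:5].N[C:2](N)=[N:4]O>>[CH2:1]=[CH2:5].N[CH:2](N)[NH:4]O`. In the reactants H1 sits on C1 and H5 sits on C5, and C2 is doubly bonded to N4. In the products the former H1 sits on C2 and the former H5 sits on N4. So H1-C2 forms and H5-N4 forms, while C1-H1 breaks and C5-H5 breaks. C5-C1 rises to a double bond, and C2-N4 drops to a single bond. The reacting atoms form a ring of six atoms at the transition state.

Now the reasoning. The forecaster reasoned that taking two hydrogens out of the alkane would cost more than the double bond gives back. It thought that the two amino groups on C2 stabilise that double bond and that this stabilisation would be gone in the product. The forecaster concluded that the energy balance would be unfavourable, and it expected a late transition state for that reason. For the barrier, the forecaster argued that transfers of this kind between unactivated partners should be costly to begin with. It expected the unfavourable energy balance to add to that cost. It also judged that the amino groups would make C2 a poor taker of H1. For the lengths, the forecaster reasoned that C1-H1 would have to be stretched a good deal before C2 takes up the hydrogen. It expected N4 to pull H5 over strongly, so that the H5-N4 distance should be moderately beyond that of a finished bond.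

The RGD1 data set reports no path followed from this saddle point at a DFT level; it assigned the saddle point to this reaction with a trained classifier. The saddle point and the energies are the set's: electronic energies at B3LYP-D3/TZVP in the gas phase, each side as the set optimised it, each molecule on its own. Ours, at B3LYP-D3(BJ)/def2-SVP on the set's geometries, are the bond orders (Wiberg, IAO basis) and the IAO charges.

Begin with the geometry of the six-atom ring. The optimised saddle point has C1-H1 at 1.44 Å at the transition state. On that bond, the forecast of 1.50 Å for C1-H1 came out 0.06 Å too long, which counts as a hit. Its partner on the other carbon appears with C5-H5 at 1.37 Å. Of the two new bonds, the one to carbon shows H1-C2 at 1.31 Å, and the one to nitrogen shows H5-N4 at 1.29 Å. The forecast of 1.30 Å for H5-N4 came out 0.01 Å too long, which counts as a hit.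

How far has each bond come? For the forming pair, at the transition state, H1-C2 and H5-N4 are about equally far along. For the breaking pair, at the transition state, C1-H1 and C5-H5 are about equally far along. The overall measure is this: on average the four forming and breaking bonds stand at 55% of their change in bond order at the transition state. As to the position of the saddle point, the blind forecast that the transition state would be late does not hold: this is a central transition state.

The energies come next. The calculation finds a reaction energy that comes to 30.6 kcal/mol. The way back has a 37.6 kcal/mol reverse barrier above the separate products. In the forward direction the computed result is a 68.1 kcal/mol barrier above the separate reactants. For this quantity, the blind forecast of 70.0 kcal/mol for the barrier came out 1.9 kcal/mol too high, which counts as a hit.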